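I start from the drawing, with what hangs on each reacting carbon in `[CH2:4]=[CH2:3].C[CH:1](O)[CH:8](N)O>>[CH3:4][CH3:3].C/[C:1](O)=[C:8](\N)O`. C1 carries a methyl group, a hydroxyl group and one hydrogen. Its neighbour C8 carries an amino group, a second hydroxyl group and one hydrogen. C3 and C4 are the two ends of the alkene and carry two hydrogens each, with no other group on them. Every atom is neutral as drawn.

Compare the two sides of the arrow. Two bonds form, C3-H1 and C4-H8, and two break, C1-H1 and C8-H8. C8-C1 rises to a double bond and C3-C4 drops to a single bond. The methyl group and one hydroxyl group stay on C1, while the amino group and the other hydroxyl group stay on C8. At the transition state the reacting atoms form a ring of six atoms. So there are four bonds to hydrogen to watch, two going and two coming.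

The forecaster reasoned that a double hydrogen transfer to an unactivated alkene would be costly. It reasoned that the oxygen and nitrogen groups would weaken the neighbouring carbon-hydrogen bonds by lone-pair donation. It expected this to lower the cost by no dramatic amount. The forecaster expected C1-H1 to change before C3-H1, because a hydrogen should detach perceptibly from its old carbon before reaching bonding distance to the new one. The alkene was thought to be a poor taker of hydrogen that would commit only once its pi bond was substantially disturbed. The forecaster judged that the overall energy change would be modest, so the transition state should be central. It concluded that the path should run in a single stage.

Two conventions come in here. Barriers are counted from the complex of the two partners; unless something else is named they are given in electronic energy, in the gas phase, at B3LYP-D3(BJ)/def2-SVP, and by bond order is meant the Wiberg bond order in the IAO basis, by charge the IAO charge.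

The first place to look is the four hydrogen contacts, the old ones on C1 and C8 and the new ones to C3 and C4. 1% into the stretch of the path in which the bonds change, the electronic energy at B3LYP-D3(BJ)/def2-SVP in the gas phase stands at 18.9 kcal/mol above the complex of the two partners; C3-H1 is 1.91 Å long (bond order 0.06), C4-H8 is 1.98 Å long (0.05), C1-H1 is 1.10 Å long (0.87), C8-H8 is 1.10 Å long (0.90).

Where does the transition state lie? The transition state comes at 63% of the stretch of the path in which the bonds change. As to its place on the path, the blind forecast that the transition state would be central holds: judged by how far the bond changes have come, the transition state is central.

Next comes the height of that point. The climb to it comes out as a barrier of 44.9 kcal/mol in electronic energy above the complex of the two partners at B3LYP-D3(BJ)/def2-SVP in the gas phase. Beside it stands a barrier of 54.5 kcal/mol in electronic energy above the complex of the two partners at ωB97M-V/def2-TZVP//B3LYP-D3(BJ)/def2-SVP in the gas phase. The blind forecast of 38.0 kcal/mol for the barrier in electronic energy above the complex of the two partners at B3LYP-D3(BJ)/def2-SVP in the gas phase came out 6.9 kcal/mol too low.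

Do the four bonds to hydrogen change together or one after the other? C1-H1 is half changed at 59% of the stretch of the path in which the bonds change, and C3-H1 is half changed at 60% of that stretch. The other hydrogen gives a second pair: C8-H8 is half changed at 68% of that stretch, and C4-H8 is half changed at 68% of that stretch. The blind forecast that C1-H1 would change before C3-H1 along the path stays open: the calculation does not settle it. On the number of stages, the forecast that the path would run in one stage holds: the path has a single stage.

Now the two hydrogens can be compared at the saddle point itself. At the transition state, C3-H1 is further along than C4-H8, and at the transition state, C1-H1 is further along than C8-H8.

Past the saddle point, the same four contacts are worth reading once more. 73% into the stretch of the path in which the bonds change, the electronic energy at B3LYP-D3(BJ)/def2-SVP in the gas phase stands at 37.0 kcal/mol above the complex of the two partners; C3-H1 is 1.15 Å long (bond order 0.78), C4-H8 is 1.29 Å long (0.66), C1-H1 is 1.63 Å long (0.17), C8-H8 is 1.50 Å long (0.29).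

The point at 73% of that stretch is not the path's end: its energy stands 47.1 kcal/mol above the minimum at the product end of the path. The calculation gives a reaction energy of -10.1 kcal/mol in electronic energy between the minima at the two ends of the path at B3LYP-D3(BJ)/def2-SVP in the gas phase.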